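What difference do two kinds of calculation make to the barrier of this step, where does the step stand among its like, and what allowance carries over to a next step? The drawn reaction, `C/[CH:2]=[N+:8](/[O-:4])[CH:5](C)C>>C/[CH:2]=[N:8]/[O:4][CH:5](C)C`, carries an isopropyl group on N8 and a methyl group on C2. This step is classed by the bonds that change in it: a carbon-oxygen bond forms and a carbon-nitrogen bond breaks; the other members are steps that start from one molecule, taken from a public data set and computed anew, that share this pattern. In the steps of one class the same bonds change and the same ones share an atom; the members have at most 10 non-hydrogen atoms. The reactant is a nitrone with two formal charges, positive on N8 and negative on O4. N8 has three neighbours: C2 through a double bond, O4 and C5 through single bonds. C2 bears one hydrogen besides its methyl group. O4 has N8 as its one neighbour. C5 is the central carbon of the isopropyl group, with two methyl groups and one hydrogen. The atoms O4, N8 and C5 form a chain with N8 in the middle, and the reactant has no bond between its two ends. In the step, C5-O4 forms as a new bond, and C5-N8 breaks. The product is an oxime ether with no formal charges: the new bond gives O4 the isopropyl group, and N8 now has two neighbours, C2 and O4. On geometries from B3LYP-D3(BJ)/def2-SVP throughout: electronic energies in the gas phase, with barriers from the minimum at the reactant end of the path. Between M06-2X/def2-TZVP and ωB97M-V/def2-TZVP this step's barrier moves by -3.5 kcal/mol: from 64.5 kcal/mol to 61.0 kcal/mol. In its class, 145 steps computed alike, the same change comes to -2.1 kcal/mol in the median and to between -3.2 kcal/mol and +0.1 kcal/mol in eight of ten: this step lies under the lower end of that span. The class's median move, -2.1 kcal/mol, is smaller than the allowance, so it is the allowance that counts; what carries over to a next step computed alike is the barrier at M06-2X/def2-TZVP plus the class's median, with an allowance of 2.2 kcal/mol, as an estimate of the barrier at ωB97M-V/def2-TZVP: the sum lay that near in eight of ten or more of the steps counted. Left as it stands, this step's 64.5 kcal/mol at M06-2X/def2-TZVP lies 3.5 kcal/mol from its barrier at ωB97M-V/def2-TZVP; adding the median gives 62.4 kcal/mol and leaves 1.4 kcal/mol: within the allowance; that allowance is the span's longer side from the median: a step can lie beyond the end nearer the median and within the allowance. This step is itself among the 145 steps counted.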